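The drawn step: `Clc1c(c(cc(c1)-n1ncc([nH]c1=O)=O)Cl)[C:5](=[CH2:8])C1CCCC1.C[N:9]([CH2:7])C>>C1CCC(C1)[C:5](c1c(Cl)cc(cc1Cl)-n1ncc(=O)[nH]c1=O)[CH2:8][CH2:7][N:9](C)C`.

The forecaster thought of a carbon-centred radical adding to an alkene. It reasoned that the nucleophilic dimethylaminomethyl radical would attack the unsubstituted terminal carbon C8 and leave a tertiary, benzylic-type radical at C5. The forecaster judged the methylene end easy to reach, since C5 would bear the substituents and C8 none. It reasoned that the nitrogen lone pair would stabilise the radical at C7 and make it less reactive than a simple alkyl radical. It expected the two chlorines and the triazinedione ring to make the aryl ring electron-poor, which should favour a polar transition state with some charge flowing from the radical into the alkene and ring. The forecaster also thought that the two ortho chlorines would twist the ring out of the alkene plane; it reasoned that the developing spin on C5 would then gain less benzylic stabilisation than in an ordinary styrene. A carbon-carbon sigma bond should replace a pi bond, so the addition should be clearly exothermic and the transition state should be early. From this the forecaster inferred a long forming bond C8-C7. It reasoned that dispersion attraction between the radical and the large substrate would reduce the apparent barrier. The forecaster judged the barrier by balancing the stabilised radical and the twisted ring against the polar help and this attraction.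

The step is an attack of a carbon radical at the unsubstituted end of a vinyl arene. Both geometries and energies were produced by OrbMol v2, a neural network potential. Throughout, barriers count from the separate molecules, as gas-phase electronic energy.

The step as a whole has a reaction energy that comes to -19.1 kcal/mol between the separate, relaxed molecules of the two sides. The addition faces a 2.9 kcal/mol barrier. The blind forecast of 5.0 kcal/mol for the barrier was 2.1 kcal/mol too high. The path began from a single starting conformer.

Turning to the geometry, the alkene bond shows C8-C5 measuring 1.33 Å in the path's first minimum, then C8-C5 at 1.37 Å in the transition state and C8-C5 at 1.49 Å at the product end of the path. The bond between the radical carbon and nitrogen shows N9-C7 measuring 1.38 Å in the path's first minimum, then N9-C7 at 1.38 Å in the transition structure and N9-C7 at 1.45 Å at the product end of the path. The new carbon-carbon bond appears with C8-C7 at 1.57 Å at the end of the path and C8-C7 at 2.21 Å in the transition structure. The forecast of 2.32 Å for C8-C7 ended up 0.11 Å too long. The potential was built to copy ωB97M-V/def2-TZVPD. To agree with DFT on steps of this kind, the energy of the separated reactants was raised by four tenths of a kcal/mol.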